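Start with what stays the same: every atom keeps its bonded partners, each ring keeps its members, and the drawing you begin with is the drawing you end with. The step, each time, is a rotation about the bond that joins two aromatic rings, through the plane. That single motion is all you follow here, in a set of chlorinated ring compounds, each with its own axis. Structures and energies were taken from OrbMol v2, which is a neural network potential. Keep your eye on the atoms beside each axis as you go through them.

Begin with molecule A, `[cH:7]1cc(n[c:5]([c:3]1-[c:6]1[cH:2]c(cc[c:8]1[Cl:4])Cl)N)NC(c1ccnn1C)=O`. Its axis, C6-C3, joins a chlorinated benzene ring to a pyridine ring, and an amide on the pyridine ring leads out to a methylpyrazole ring. What sits beside that axis? Of the four atoms beside the axis of molecule A, C2 bears a hydrogen, C8 bears a chlorine, C7 bears a hydrogen and C5 bears an amino group. Who meets whom at the top? In the flat form of molecule A C8 lines up with C7, and C2 with C5. At the saddle point, where C8 of molecule A meets C7, Cl4···H7 is down to 2.27 Å. How far does the axis turn on the way? In the first minimum the twist about C6-C3 of molecule A is about 65°, at the saddle point 7°, in the second minimum about 70°.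

Now take molecule B, `C1(C[C@@H](c2[c:11]([c:15]([cH:14]cc2Cl)-[c:9]2[c:13](ccc[cH:16]2)[Cl:12])Cl)CC(=C1Sc1ccccc1Cl)O)=O`. Here C9-C15 joins a pair of chlorinated benzene rings, and one of them carries a cyclohexenone ring with a hydroxyl group and a sulfur link to a chlorophenyl ring. Which groups flank this axis? Of the four atoms beside the axis of molecule B, C11 bears a chlorine, C14 bears a hydrogen, C13 bears a chlorine and C16 bears a hydrogen. Which atoms pair off at the top? In the flat form of molecule B C13 lines up with C14, and C16 with C11. Where C13 of molecule B passes C14, the nearest approach is Cl12···H14 at 2.16 Å. What does the turn look like in angles? In the first minimum the angle between the two ring planes of molecule B is about 80°, at the saddle point 2°, in the second minimum about 80°.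

Last comes molecule C, `[cH:17]1[nH]c[c:22]([C@@H:18](c2ccc(c(Cl)c2)Cl)n2cncc2)[c:21]1-[c:24]1[c:20](cc(Cl)c[cH:19]1)Cl`. Its axis, C21-C24, joins a pyrrole ring to a chlorinated benzene ring, and an imidazole ring stands further out, together with a dichlorophenyl ring. What are the neighbours this time? Around C21-C24 of molecule C, C17 bears a hydrogen, C22 bears a branched alkyl carbon, C19 bears a hydrogen and C20 bears a chlorine. Who passes whom? Going through the plane brings C22 of molecule C past C19 and C17 past C20. On the edge where C22 of molecule C faces C19, the closest contact at the transition state is H18···H19 at 1.90 Å. And the angles? The angle between the two ring planes of molecule C is about 70° in the first minimum, 1° in the transition structure and about 65° in the second minimum.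

How do the barriers rank? The zero is the starting form, with gas-phase electronic energy. Read off a climb of 16.1 kcal/mol to the saddle point for molecule A and a saddle point 23.0 kcal/mol above the start for molecule B. Set beside them a climb of 8.2 kcal/mol to the saddle point for molecule C. One starting conformer of each molecule was followed. The end minus the start of molecule A is 0.4 kcal/mol, too little to call one the lower. End minus start of molecule B is 0.1 kcal/mol, too little to call one the lower. The barriers rise in the order molecule C, molecule A, molecule B. The end of molecule C lies 1.6 kcal/mol above the start. These are different molecules, so a gap in barrier need not come from the axis alone. Keep the path in mind too. Each molecule has a single located saddle point here, and more may exist. A last word on where the energies come from. The potential was fitted to ωB97M-V in def2-TZVPD.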